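Both sides carry the same bridged bicyclic acetal with its two methyl groups, and both keep the same ligands on ruthenium. I write the step out: `CC1(C)O[C@H]2CC[C:5](=[O:1])[C@@H]1O2.[RuH2:3]<-1<-2(<-[P](C)(C)CC[NH:6]1CC[P]2(C)C)<-[C-]#[O+]>>CC1(C)O[C@H]2CC[C@@H:5]([O-:1])[C@@H]1O2.[RuH+:3]<-1<-2(<-[NH:6](CC[P]1(C)C)CC[P]2(C)C)<-[C-]#[O+]`. What happens here is the shift of a hydride from a pincer complex of ruthenium to a carbonyl group, as far as the ion pair. Two partners stand in the drawing, a ketone and a ruthenium hydride. OrbMol v2 (a neural network potential) provided both geometries and energies. I turn to the metal. In the starting complex Ru3 carries carbon monoxide and an amine pincer with two dimethylphosphino arms. Besides H3, Ru3 carries a second hydride without a label, and that one stays on the metal. H6 sits on the amine nitrogen N6, in the middle of the pincer. The ketone carbon C5 carries O1 and belongs to the bridged frame. In the drawing C5-H3 forms while Ru3-H3 breaks. On the right of the drawing, O1 is an alkoxide on C5, C5 bears the former H3 and its two ring neighbours, and ruthenium carries a positive charge.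

Now my questions. Do the two partners meet before anything moves? How far has H3 travelled at the top of the path? Does O1 reach H6 on the way? Does the pincer keep hold of the metal through N6 at the top? Does the metal let go of H3 at the end? What does all this cost?

I want the shape at each point before any energy. I begin in the first minimum. The two molecules lie together as a single complex at the start. Bond lengths at the start and the end are left out, as too few were checked. Then I climb, and I follow H3. At the saddle point C5-H3 comes to 1.66 Å, and Ru3-H3 stands at 1.76 Å at the saddle. At the transition state the angle Ru3-H3-C5 comes to 149°. Now the ketone. O1-C5 is 1.25 Å at the transition state. Now the amine side. O1···H6 comes to 1.75 Å in the transition state, and N6-H6 is 1.03 Å at the saddle point. The angle N6-H6-O1 is 165° in the transition structure. At the transition state Ru3-N6 is 2.18 Å. I move on to the second minimum. The step ends at an ion pair, in which O1 is held by H6 on N6, and at the end H3 still bridges to Ru3, although the drawing gives no bond.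

That leaves the energies. OrbMol v2 aims to copy ωB97M-V/def2-TZVPD, and a small network taught at that level on similar steps corrected its electronic energies. Zero-point energy is left out of the electronic energies, while a hydrogen moves in this step. Barriers count from the starting form, as gas-phase electronic energy. From the first minimum to the transition state I read a barrier of 4.6 kcal/mol. The start is one located arrangement of the partners, in one conformer, which need not be the lowest. The end minus the start comes to 0.6 kcal/mol, and the two count as level.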